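Look at the reaction as drawn, and at the groups on and next to its reacting atoms: `CC(C)C[C@H:9](C)[C:8](=O)[CH:5]=[N+:6]=[N-:1]>>CC(C)C[C@H:9](C)[CH:5]=[C:8]=O.[N:6]#[N:1]`. As drawn, from left to right, this step is a Wolff rearrangement.

What is the reactant? It is a diazo ketone with a stereocentre beside the carbonyl group. Start at C9: this carbon bears a hydrogen, a methyl group and an isobutyl group, and its fourth bond runs to C8. C8 is the carbonyl carbon, bonded to its oxygen and to C5. And what sits on C5? One hydrogen and the diazo group, with N6 bonded to C5 and N1 at the far end of the chain. The formal positive charge stands on N6 and the formal negative charge on N1.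

Now look across the arrow. You find two molecules there, a ketene and dinitrogen, and neither carries a formal charge. Which bonds must change to get from one side to the other? Take the carbon skeleton. C9-C8 breaks and C9-C5 forms, so C9 has exchanged one carbon neighbour for another. C5-N6 breaks, so the two nitrogens are a separate molecule on the right. N6-N1, drawn double on the left, is drawn triple there. C8-C5 rises to a double bond.

What is new in the ketene? C8 now has double bonds to both of its neighbours, C5 and the oxygen, while C5 bears its hydrogen and C9. C9 keeps its hydrogen, its methyl group and its isobutyl group, and it is still a stereocentre.

The geometries come from B3LYP-D3(BJ)/def2-SVP; the barriers, electronic energies in the gas phase, count from the reactant at its lowest located minimum. From B3LYP-D3(BJ)/def2-SVP to ωB97M-V/def2-TZVP this step's barrier goes from 42.6 kcal/mol to 32.7 kcal/mol: by -9.9 kcal/mol. The 101 steps of its class computed alike show -10.2 kcal/mol in the median for that change, eight of ten between -11.1 kcal/mol and -8.2 kcal/mol: this step lies inside that span. In eight of ten or more of these steps the class's median, added to the barrier at B3LYP-D3(BJ)/def2-SVP, gave the barrier at ωB97M-V/def2-TZVP to within 2.0 kcal/mol: on a next step of the class computed alike allow for that much. For this step too the sum came within the allowance: 32.4 kcal/mol, 0.3 kcal/mol from its barrier at ωB97M-V/def2-TZVP; with nothing added the two barriers lie 9.9 kcal/mol apart; this step is itself among the 101 steps counted.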